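How high is the barrier when a gold-bound alkyne meets the amide nitrogen on its own aryl ring? The step reads `[Au+:4]<-1(<-[C:2](C)#[C:1]1c1c(cc(C(c2ccccc2)=O)cc1O)[NH:3]C(c1ccccc1)=O)<-[P:5](C(C)(C)C)(C)C(C)(C)C>>[Au:4]([C:1]1=[C:2]([N@@H+:3](C(=O)c2ccccc2)c2cc(C(c3ccccc3)=O)cc(O)c21)C)<-[P:5](C(C)(C)C)(C)C(C)(C)C`. What happens here is the attack of an ortho heteroatom on an aryl alkyne bound to gold. Au4 holds C1 and C2 side-on; C2 carries a methyl group, and C1 carries the aryl ring. The energies and coordinates were obtained with a neural network potential, OrbMol v2. The ligands of Au4 at the start include di-tert-butylmethylphosphine. The aryl ring bears N3 with its benzoyl group at one ortho carbon, a hydroxy group at the other ortho carbon, and a second benzoyl group para to the alkyne carbon C1. As the drawing has it, C2-N3 forms while Au4-C2 breaks. The product contains a five-membered ring built from C1, C2, N3 and the aryl carbons between them; C1 carries Au4, C2 carries N3 and the methyl group, and N3 keeps its hydrogen and its benzoyl group. The whole is a cation with one charge, computed without a counterion. How far along is the new bond at the saddle point, and where does the gold sit by then? C2-N3 is 2.10 Å in the transition structure and 1.52 Å after the step. Au4-C2 runs from 2.27 Å through 2.84 Å at the saddle to 3.05 Å. At the saddle point Au4-C1 reads 2.10 Å; it is 2.28 Å before the step and 2.06 Å after the step. What becomes of the alkyne unit? C1-C2 is 1.22 Å before the step, 1.27 Å at the saddle and 1.33 Å after the step. Before the step the angle Au4-C1-C2 is 74°, at the transition state 113°, after the step 126°. Does the phosphine-gold unit take part? Before the step Au4-P5 is 2.31 Å, at the saddle point 2.31 Å, after the step 2.32 Å. The angle P5-Au4-C1 is 179° both at the transition state and after the step. What does the step cost? OrbMol v2 approximates ωB97M-V/def2-TZVPD; a small network taught at that level on like steps corrected the electronic energies. Zero-point energy is left out of the electronic energies. The zero is the starting form, in gas-phase electronic energy, if nothing else is said. The path runs through a saddle point 16.7 kcal/mol above the start in electronic energy. The path was traced from a single starting conformer. The step ends 5.0 kcal/mol above its start in electronic energy. The profile gives 11.7 kcal/mol in electronic energy for the reverse step. The step also has a free energy barrier of 17.3 kcal/mol at 298 K and one atmosphere (low modes after Grimme). The correction enters the electronic energy only, and the thermal terms are the potential's own. In free energy at 298 K the end lies at 7.9 kcal/mol against the start. The remaining steps of the cycle were not computed.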